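What energy does the step `C[C@@]1([CH2:9]Oc2ccc(OC(F)(F)F)cc2)CCn2cc([N+](=O)[O-])nc2[S@@+]1[O-].c1c2C([N:3]([O:6])C(=O)c2ccc1)=O>>C[C@@]1([CH:9]Oc2ccc(OC(F)(F)F)cc2)CCn2cc([N+](=O)[O-])nc2[S@@+]1[O-].[OH:6][N:3]1C(=O)c2c(C1=O)cccc2` demand? This is a hydrogen atom transfer to the phthalimide N-oxyl radical.

Read from the structures, H9-O6 forms and C9-H9 breaks. C9 is a methylene carbon. It carries H9, a second hydrogen, the oxygen of an aryl ether and a quaternary ring carbon. That ring carbon also bears a methyl group and a sulfur atom. The sulfur is drawn with a positive formal charge and holds an oxygen with a negative one. The aryl ring bears a trifluoromethoxy group para to the ether oxygen. In the other reactant, O6 is the radical oxygen and is bonded to N3. N3 stands between the two carbonyl carbons of a five-membered ring, and that ring is fused to a benzene ring.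

How long are the forming and breaking bonds at the transition state? The computed structure shows an H9-O6 separation of 1.24 Å and C9-H9 at 1.32 Å in the transition structure. As reference values for the intact bonds, the calculation yields C9-H9 at 1.10 Å at the reactant end of the path and an H9-O6 distance of 0.98 Å at the path's end. What, then, of the bond that joins O6 to N3, and what length does it have in each structure? The three structures show N3-O6 at 1.25 Å at the path's reactant end, an N3-O6 distance of 1.33 Å at the saddle and an N3-O6 distance of 1.36 Å at the end of the path.

What is the price of the arrangement at the transition state? For the energies, barriers are counted from the two partners' complex, in gas-phase electronic energy. Both geometries and energies were obtained with a neural network potential named OrbMol v2. The potential was trained to match ωB97M-V with def2-TZVPD. The electronic energies were corrected by a small network trained on related steps at the potential's target DFT level. The step demands a 25.3 kcal/mol barrier. And where does the step finish? It comes with an 11.4 kcal/mol reaction energy, between the two end minima, the products staying together as one complex. The start is one located arrangement of the partners, in one conformer, which need not be the lowest. Zero-point energy is not part of the electronic energies, and a hydrogen moves in this step.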